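I start with what is drawn. One molecule is `CC[C:2](C(=O)OC)=[N+:6]=[N-:9]`. C2 bears an ethyl group and a methyl ester group, and it is double-bonded to N6. N6 carries the formal plus charge and N9 the formal minus charge. The other molecule is `OC[C:4]#[CH:7]`. C4 bears a hydroxymethyl group. C7 bears a single hydrogen. C4 and C7 share a triple bond. So one end of that triple bond has a substituent and the other end has none.

What must happen? The two ends of the C2-N6-N9 chain have to reach the two ends of the triple bond. That closes a ring of five atoms. Two orientations exist, and I name them by where the substituted carbon C4 lands.

I take the substituted carbon at nitrogen path now: `CC[C:2](C(=O)OC)=[N+:6]=[N-:9].OC[C:4]#[CH:7]>>CC[C@:2]1(C(=O)OC)[N:6]=[N:9][C:4](CO)=[CH:7]1`. Here C2-C7 forms and N9-C4 forms. The product is `CC[C@@]1(C(=O)OC)C=C(CO)N=N1`. Now the substituted carbon at carbon path: `CC[C:2](C(=O)OC)=[N+:6]=[N-:9].OC[C:4]#[CH:7]>>CC[C@@:2]1(C(=O)OC)[N:6]=[N:9][CH:7]=[C:4]1CO`. Here C2-C4 forms and N9-C7 forms. The product is `CC[C@@:2]1(C(=O)OC)[N:6]=[N:9][CH:7]=[C:4]1CO`. Each path makes two bonds. C2-N6 drops to a single bond and C4-C7 to a double bond on both paths. In both products C2 has four single bonds: to the ethyl group, the ester group, N6 and one carbon of the former triple bond. On the substituted carbon at nitrogen path the hydroxymethyl group ends on the ring carbon bonded to N9. On the substituted carbon at carbon path it ends on the ring carbon bonded to C2, the carbon that bears the ethyl and ester groups.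

Which orientation should come with the lower barrier? I take the blind forecast now. The forecaster reasoned that C2 would be the nucleophilic end of the chain and N9 the electrophilic end. The forecaster thought that the ester group would temper C2 and leave that polarity in place. It reasoned that the hydroxymethyl group would leave C7 as the more accepting end of the triple bond. The forecaster expected that the best electronic match would pair C2 with C7 and N9 with C4. It also reasoned that a bond from the substituted C2 to the unsubstituted C7 would form more readily than a bond to C4. The forecaster thought that N9 would tolerate the hydroxymethyl group far better. It argued that the other orientation would invert the polarity match and would press the hydroxymethyl group against the ethyl and ester groups. The forecaster expected that the substituted carbon at nitrogen path would have the lower barrier. It also guessed a size for the gap between the two barriers.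

Here the level is ωB97M-V/def2-TZVP//B3LYP-D3(BJ)/def2-SVP in the gas phase, energies are told in electronic energy and a barrier is measured from the separated molecules, save where something else is named. On the two barriers, the blind forecast that the substituted carbon at nitrogen path would have the lower barrier holds: the barrier in electronic energy above the separated molecules at ωB97M-V/def2-TZVP//B3LYP-D3(BJ)/def2-SVP in the gas phase on the substituted carbon at carbon path, 16.6 kcal/mol, is higher than that on the substituted carbon at nitrogen path, 15.5 kcal/mol. The blind forecast of 2.5 kcal/mol for the gap by which the substituted carbon at nitrogen path would lie below the other, both barriers taken in electronic energy above the separated molecules at ωB97M-V/def2-TZVP//B3LYP-D3(BJ)/def2-SVP in the gas phase, came out 1.4 kcal/mol too large, which counts as a hit.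

Now I set the two paths side by side. The substituted carbon at nitrogen path is favoured over the substituted carbon at carbon path, of the paths computed, and the barrier in electronic energy above the separated molecules at ωB97M-V/def2-TZVP//B3LYP-D3(BJ)/def2-SVP in the gas phase of the substituted carbon at carbon path lies 1.1 kcal/mol above that of the substituted carbon at nitrogen path.

Next I go to the transition states. What do the two forming bonds do on the way there? By bond order is meant the Wiberg bond order in the IAO basis, at B3LYP-D3(BJ)/def2-SVP. Each transition state has the reacting atoms in a ring of five atoms, and each is s-trans at the carbonyl group on C2.

I begin with the substituted carbon at nitrogen path. C2-C7 has covered 32% of the way to its product bond order at the transition state of the substituted carbon at nitrogen path. N9-C4 has covered 24% of the way to its product bond order. I leave those two figures as they stand.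

I turn to the substituted carbon at carbon path. C2-C4 has covered 29% of the way to its product bond order at the transition state of the substituted carbon at carbon path. N9-C7 has covered 29% of the way to its product bond order. At the transition state of the substituted carbon at carbon path, C2-C4 and N9-C7 are about equally far along.

Where do both stand on the path? The transition state is early in both paths. How much bond change has each made on average? The mean share of their change in bond order that the two forming bonds have made at the transition state of the substituted carbon at nitrogen path, 28%, and that at the transition state of the substituted carbon at carbon path, 29%, are about the same. And how evenly do the two bonds move on each path? The synchronicity at the transition state of the substituted carbon at nitrogen path, 0.86, is smaller than that at the transition state of the substituted carbon at carbon path, 0.99.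

Then the products. What is the reaction energy of each path? The reaction energy in electronic energy between the separate, relaxed molecules of the two sides at ωB97M-V/def2-TZVP//B3LYP-D3(BJ)/def2-SVP in the gas phase on the substituted carbon at nitrogen path, -50.7 kcal/mol, and that on the substituted carbon at carbon path, -51.2 kcal/mol, are about the same.

One more pair of barriers remains. The barrier in electronic energy above the separated molecules at B3LYP-D3(BJ)/def2-SVP in the gas phase on the substituted carbon at carbon path, 12.4 kcal/mol, is higher than that on the substituted carbon at nitrogen path, 11.2 kcal/mol.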